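`[H]/N=[C:8](\C)[CH2:9]/[C:3](O)=[CH:7]\C`

We have two bonds to settle on the board: C8-C7 has to be made and C9-C8 has to be broken, in `[H]/N=[C:8](\C)[CH2:9]/[C:3](O)=[CH:7]\C>>[H]/N=[C:8](\C)[C@H:7](C)[C:3](O)=[CH2:9]`. Let us read the drawing slowly. On the left C8 carries the imine nitrogen and a methyl group, and it is bonded to the methylene carbon C9. C9 is bonded to C3, C3 bears the hydroxyl group, and a double bond joins C3 to C7, which carries the second methyl group and one hydrogen. On the right C8 is bonded to C7, and C7 has become a stereocentre, with its methyl group, one hydrogen, C3 and C8 around it. C9 is now a terminal methylene carbon. C9-C3 rises to a double bond and C3-C7 drops to a single bond. So the carbon C8, with its nitrogen and methyl group, moves from one end of the chain C9, C3, C7 to the other end, and the hydroxyl group stays on C3 throughout. The same atoms stand on both sides, and the imine and the enol are both still there on the right. At the transition state the reacting atoms C8, C9, C3 and C7 form a ring of four atoms.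

Two matters are open for us: where this transition state lies on the way, and how high it stands. For the energies that are coming, unless something else is named, an energy here is an electronic energy at B3LYP-D3(BJ)/def2-SVP in the gas phase, and a barrier is counted from the minimum at the reactant end of the path. Bond orders are Wiberg bond orders in the IAO basis.

The atoms to watch are C7, C8 and C9. 23% into the stretch of the path in which the bonds change, the electronic energy at B3LYP-D3(BJ)/def2-SVP in the gas phase stands at 53.3 kcal/mol above the minimum at the reactant end of the path; C8-C7 is 2.34 Å long (bond order 0.12), C9-C8 is 1.87 Å long (0.78).

Where does the transition state lie? The transition state lies at 48% of the stretch of the path in which the bonds change. Judged by how far the bond changes have come at the transition state, 49% on average (under 40% early, over 60% late), the transition state is central; the per cent of the stretch says where it lies on the way, which is another measure.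

How high does it stand? The calculation gives a barrier of 77.8 kcal/mol in electronic energy above the minimum at the reactant end of the path at B3LYP-D3(BJ)/def2-SVP in the gas phase. Right beside it stands a barrier of 81.9 kcal/mol in electronic energy above the minimum at the reactant end of the path at ωB97M-V/def2-TZVP//B3LYP-D3(BJ)/def2-SVP in the gas phase. The path runs in one stage.

Now we return to C8-C7 and C9-C8. 98% into the stretch of the path in which the bonds change, the electronic energy at B3LYP-D3(BJ)/def2-SVP in the gas phase stands at 24.2 kcal/mol above the minimum at the reactant end of the path; C8-C7 is 1.67 Å long (bond order 0.89), C9-C8 is 2.51 Å long (0.06). The point at 98% of that stretch is not the path's end: its energy stands 25.4 kcal/mol above the minimum at the product end of the path. The whole step has a reaction energy in electronic energy between the minima at the two ends of the path at B3LYP-D3(BJ)/def2-SVP in the gas phase that comes to -1.2 kcal/mol.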